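The seven-membered ring of `C[C:9]1=[CH:2][CH:5]=[C:8](C2CC2)[CH2:7][S:6](=O)(=O)[CH2:4]1` holds one sulfur, S6, which bears two oxygens and stands between two methylene carbons, C4 and C7. C4 is attached to C9, a ring carbon that carries a methyl group; C7 is attached to C8, a ring carbon that carries a cyclopropyl group. Between C9 and C8 lie the ring carbons C2 and C5, each with one hydrogen. The whole step is drawn as `C[C:9]1=[CH:2][CH:5]=[C:8](C2CC2)[CH2:7][S:6](=O)(=O)[CH2:4]1>>C[C:9](/[CH:2]=[CH:5]\[C:8](C1CC1)=[CH2:7])=[CH2:4].O=[S:6]=O`. The step drawn here, read from left to right, is a cheletropic loss of sulfur dioxide from a 2,7-dihydrothiepine 1,1-dioxide to a hexa-1,3,5-triene whose middle double bond is cis along the chain. Two bonds break, C7-S6 and C4-S6, and S6 leaves with its two oxygens as `O=S=O`. The ring double bonds C2-C9 and C8-C5 each drop to a single bond, and C9-C4, C5-C2 and C7-C8 each rise to a double bond. In the open chain of `[CH2:4]=[C:9](C)/[CH:2]=[CH:5]\[C:8](=[CH2:7])C1CC1`, C4 and C7 have lost their bonds to sulfur and are methylene ends, each bearing two hydrogens and a double bond. Both barriers are electronic energies in the gas phase, counted from the reactant at its lowest located minimum, on geometries from B3LYP-D3(BJ)/def2-SVP. The barrier of this step: 36.6 kcal/mol at M06-2X/def2-TZVP; 39.1 kcal/mol at ωB97M-V/def2-TZVP; the move, +2.5 kcal/mol. Its class, 109 steps computed alike, has a median of +2.7 kcal/mol for that change, with eight of ten from +2.5 kcal/mol to +3.0 kcal/mol: this step lies at the lower edge of that span. Take the barrier at M06-2X/def2-TZVP of a next step computed alike and add the median of its class; the barrier at ωB97M-V/def2-TZVP should lie within 0.3 kcal/mol of that: eight of ten or more of the counted steps lay inside. Left as it stands, this step's 36.6 kcal/mol at M06-2X/def2-TZVP lies 2.5 kcal/mol from its barrier at ωB97M-V/def2-TZVP; with the median added the sum reads 39.3 kcal/mol and misses by 0.2 kcal/mol: within the allowance. The 109 steps counted do not include this step.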